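`COC(=O)[c:1]1c(=O)o[cH:7][cH:8][cH:9]1.FC(F)(F)C(F)(F)[CH:2]=[CH2:6]`

Two bonds have to be made, C1-C2 and C7-C6, and the reaction that calls for them is `COC(=O)[c:1]1c(=O)o[cH:7][cH:8][cH:9]1.FC(F)(F)C(F)(F)[CH:2]=[CH2:6]>>COC(=O)[C@@:1]12C(=O)O[C@@H:7]([CH:8]=[CH:9]1)[CH2:6][C@H:2]2C(F)(F)C(F)(F)F`. As drawn, from left to right, this step is a Diels-Alder reaction of a 2-pyrone with an alkene. The left side holds two molecules. One, `COC(=O)[c:1]1[cH:9][cH:8][cH:7]oc1=O`, is an unsaturated six-membered lactone, whose ring runs from C1 through the lactone carbonyl carbon and the ring oxygen to C7, then through C8 and C9 back to C1. The other, `[CH2:6]=[CH:2]C(F)(F)C(F)(F)F`, is a terminal alkene, with C6 as its methylene end and C2 as the carbon carrying a pentafluoroethyl group. The right side holds one molecule, `COC(=O)[C@@:1]12[CH:9]=[CH:8][C@@H:7]([CH2:6][C@H:2]1C(F)(F)C(F)(F)F)OC2=O`, a bicyclic lactone. C1 and C7 are its bridgeheads, and three bridges of two atoms each span them: the lactone carbonyl carbon with the ring oxygen, C9 with C8, and C2 with C6. Each pair of bridges closes a six-membered ring. As drawn, no two bonded atoms part company; the bonds lost are double bonds. C2-C6 drops to a single bond, as do C1-C9 and C8-C7, while C9-C8 rises to a double bond. C1 carries the methyl ester group and the lactone carbonyl carbon, and in the product it has four carbon neighbours. C7 carries the ring oxygen and one hydrogen. C2 carries the pentafluoroethyl group and one hydrogen, and C6 carries two hydrogens. The geometries come from B3LYP-D3(BJ)/def2-SVP and stay the same at both levels; reaction energies are differences between the separate, relaxed molecules of the two sides; electronic energies in the gas phase are used throughout. At M06-2X/def2-TZVP this step's reaction energy is -27.1 kcal/mol; at ωB97M-V/def2-TZVP it is -31.4 kcal/mol: a shift of -4.3 kcal/mol. Among the 317 steps counted for this class, the shift has a median of -4.1 kcal/mol, eight of ten from -4.7 kcal/mol to -3.5 kcal/mol; this step is among those counted and lies inside that span. Given a further step of the class, the estimate of the reaction energy at ωB97M-V/def2-TZVP is the value at M06-2X/def2-TZVP less 4.1 kcal/mol, usually to within 0.6 kcal/mol, that span's farthest reach from its median; the margin tells how well the one level can stand in for the other in this class, not how accurate either is. This step by the rule: -27.1 kcal/mol less 4.1 kcal/mol comes to -31.2 kcal/mol; the calculation at ωB97M-V/def2-TZVP has -31.4 kcal/mol, a gap of 0.2 kcal/mol, inside the margin.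

How often such an estimate holds was counted on some computed cases of the class; for further cases it may hold less often.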